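`C=[C:3]([O:5]O)[C:1](=C)[C:4](C)=O`

Study note on one step, read off the drawing: C3 carries a hydroperoxy group and a methylene end, and its neighbour C1 carries an acetyl group and another methylene end. As drawn, the reaction is `C=[C:3]([O:5]O)[C:1](=C)[C:4](C)=O>>C[C:4](=O)[O:5]O.C=[C:3]=[C:1]=C`. A carbon-oxygen bond forms, a carbon-carbon bond breaks, a carbon-oxygen bond breaks and a carbon-carbon single bond becomes a double bond: this pattern the step shares with the other members of its class, steps that start from one molecule, all from two public data sets, all recomputed at one level. For the class it counts which bonds change and which of them share an atom, nothing else in the molecule; no member has more than 10 non-hydrogen atoms.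

Now the atoms. The reactant is a diene whose two carbon-carbon double bonds are joined through the C3-C1 single bond. O5 is the hydroperoxy oxygen bonded to C3, and the other oxygen of that group bears the hydrogen. C4 is the ketone carbon of the acetyl group: it bears a methyl group and a carbonyl oxygen, and it is bonded to C1. In the reactant, O5 and C4 are separated by C3 and C1. C4-O5 forms. C4-C1 breaks and C3-O5 breaks. C3-C1 rises to a double bond. At the saddle point the reacting atoms C1, C3, O5 and C4 form a ring of four atoms. Two molecules result. One is peracetic acid, `C[C:4](=O)[O:5]O`, where C4 now bears O5 in place of C1. The other is butatriene, `C=[C:3]=[C:1]=C`, a chain of four carbons with three cumulated double bonds, and C3 and C1 at its centre now each bear a methylene end and each other.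

The two barriers told here count from the minimum at the reactant end of the path; in this class one molecule passes through the saddle point; all at B3LYP-D3(BJ)/def2-SVP in the gas phase, the geometries and harmonic frequencies too. No vibration is ever at rest; what all of them keep at absolute zero is the zero-point energy, and its change enters the barrier. This step's barrier is 76.1 kcal/mol in electronic energy and 72.5 kcal/mol with zero-point energy: a correction of -3.6 kcal/mol. Four in five of 325 counted steps of the class show a correction from -4.3 kcal/mol to -2.0 kcal/mol, median -3.1 kcal/mol; this step's correction lies inside that range. To estimate a further step of this class, take 3.1 kcal/mol off its electronic barrier and expect to be within 1.2 kcal/mol, as for at least four in five counted steps. On this step the rule predicts 73.0 kcal/mol, the calculation finds 72.5 kcal/mol, 0.5 kcal/mol away, inside the margin.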